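In `[H]/[N:7]=[C:9]1\[CH:2]=[CH:4]O[C:8]1=C>>C=[C:8]1O[CH:4]1[CH:2]=[C:9]=[NH:7]`, C8-C4 forms and C8-C9 breaks. The five-membered ring of the reactant opens at C8-C9, and with the new C8-C4 bond a three-membered ring closes that holds C8, C4 and the oxygen, which is bonded to both carbons in the two drawings. Around these two bonds the remaining skeleton changes as well: C9-C2 rises to a double bond, C4-C2 drops to a single bond, and C9-N7 is drawn double on both sides. The product has C9 between C2 and N7, with a double bond to each. The methylene end on C8 stands in both structures. At the saddle point, four of the five labelled atoms form a ring, and C9-N7, a bond that changes only in its computed order, lies outside it.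

That saddle point and the minima on both sides were optimised at B3LYP-D3(BJ)/def2-SVP, and every other level in this discussion is a single point on those geometries. How high is the barrier on those geometries, and how far does the number differ from one level to the next? What separates the two ends of the path at each level? Energies are given in electronic energy at B3LYP-D3(BJ)/def2-SVP in the gas phase, unless something else is named, and a barrier is counted from the minimum at the reactant end of the path. The opening figure is a 97.5 kcal/mol barrier in electronic energy above the minimum at the reactant end of the path at B3LYP-D3(BJ)/def2-SVP in the gas phase. The first single point gives a 97.0 kcal/mol barrier in electronic energy above the minimum at the reactant end of the path at B3LYP/def2-SVP//B3LYP-D3(BJ)/def2-SVP in the gas phase. The second single point brings a 94.7 kcal/mol barrier in electronic energy above the minimum at the reactant end of the path at M06-2X/def2-TZVP//B3LYP-D3(BJ)/def2-SVP in the gas phase. From the third comes a 96.4 kcal/mol barrier in electronic energy above the minimum at the reactant end of the path at ωB97M-V/def2-TZVP//B3LYP-D3(BJ)/def2-SVP in the gas phase.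

The two ends of the path come next. Their opening figure is a reaction energy in electronic energy between the minima at the two ends of the path at B3LYP-D3(BJ)/def2-SVP in the gas phase that comes to 46.4 kcal/mol. The first single point gives a reaction energy in electronic energy between the minima at the two ends of the path at B3LYP/def2-SVP//B3LYP-D3(BJ)/def2-SVP in the gas phase that comes to 45.2 kcal/mol. The second brings a reaction energy in electronic energy between the minima at the two ends of the path at M06-2X/def2-TZVP//B3LYP-D3(BJ)/def2-SVP in the gas phase that comes to 42.0 kcal/mol. From the third comes a reaction energy in electronic energy between the minima at the two ends of the path at ωB97M-V/def2-TZVP//B3LYP-D3(BJ)/def2-SVP in the gas phase that comes to 43.2 kcal/mol.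

How far does each single point stand from the barrier of the geometry's own level? Taking the levels in the same order, going from B3LYP-D3(BJ)/def2-SVP to B3LYP/def2-SVP//B3LYP-D3(BJ)/def2-SVP, in electronic energy in the gas phase, moves the barrier, counted from the minimum at the reactant end of the path, by 0.5 kcal/mol, which counts as about the same. For the second single point, going from B3LYP-D3(BJ)/def2-SVP to M06-2X/def2-TZVP//B3LYP-D3(BJ)/def2-SVP, in electronic energy in the gas phase, lowers the barrier, counted from the minimum at the reactant end of the path, by 2.8 kcal/mol. For the third, going from B3LYP-D3(BJ)/def2-SVP to ωB97M-V/def2-TZVP//B3LYP-D3(BJ)/def2-SVP, in electronic energy in the gas phase, lowers the barrier, counted from the minimum at the reactant end of the path, by 1.1 kcal/mol.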